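`[H]/N=C\[CH:5]=[CH:9]/[C:3](C)=[C:2]=O`

A: The ring in which the bonds change has four atoms: C5, C9, C3 and C2. The starting molecule is `[H]/N=C\[CH:5]=[CH:9]/[C:3](C)=[C:2]=O`, an open chain in which C2 carries the oxygen and C3 the methyl group.
B: And the product?
A: `[H]/N=C\[CH:5]1[C:2](=O)[C:3](C)=[CH:9]1`. The C5-C2 bond forms and closes a four-membered ring. C3-C2 drops to a single bond, C3-C9 rises to a double bond, and C9-C5 drops to a single bond.
B: One molecule, one new bond. How high is the barrier, and how long does a molecule wait in front of it?
A: The convention comes ahead of any figure: energies are given in free energy (low modes after Grimme, 1 M) at ωB97M-V/def2-TZVP//B3LYP-D3(BJ)/def2-SVP in the gas phase, unless something else is named, and a barrier is counted from the minimum at the reactant end of the path. For this ring closure the calculation finds a 24.4 kcal/mol barrier in free energy (low modes after Grimme, 1 M) above the minimum at the reactant end of the path at ωB97M-V/def2-TZVP//B3LYP-D3(BJ)/def2-SVP in the gas phase.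
B: What do you mean by a rate constant here?
A: It is what transition state theory gives for such a barrier at one temperature, for the gas phase. The half-life is the time after which half of the starting molecules are left at that rate constant.
B: Then the colder temperature.
A: Transition state theory returns an Eyring rate constant of 7.6 x 10^-6 s-1 at 298.15 K (25 °C), from the free energy (low modes after Grimme, 1 M) barrier carried to that temperature. That rate constant yields a half-life of 25.2 h at 298.15 K (25 °C), from the free energy (low modes after Grimme, 1 M) barrier carried to that temperature. Such a time is measured in days.
B: And the hotter one?
A: There the result is an Eyring rate constant of 1.6 x 10^-1 s-1 at 393 K (120 °C), from the free energy (low modes after Grimme, 1 M) barrier carried to that temperature, which corresponds to a half-life of 4.2 s at 393 K (120 °C), from the free energy (low modes after Grimme, 1 M) barrier carried to that temperature. That is a matter of seconds.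
B: How firmly do these times stand?
A: None of these times is sharper than the barrier behind it, and a barrier at this level may be off by 3 to 5 kcal/mol, which at room temperature is a factor of about 160 to 4,600 in rate.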